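Two molecules, `CC[C:7]#[N+:1][CH2-:5]` and `C[C:9]#[C:6]Br`, can join in two ways, and the starting structures are the same for both. In the one, a methylene end, C5, is attached to N1, and N1 is attached to C7, which bears the ethyl group. The other is an alkyne: C6 bears the bromine and C9 bears the methyl group. Each of the two carbon ends, C5 and C7, takes one alkyne carbon as a partner, and two bonds form in each case. All that differs is the pairing.

On the bromo-bearing carbon at unsubstituted carbon path, C5 pairs with C6 and C7 pairs with C9, and the product is `CC[C:7]1=[N:1][CH2:5][C:6](Br)=[C:9]1C`. On the bromo-bearing carbon at substituted carbon path the pairing is crossed: C5 pairs with C9 and C7 pairs with C6, and the product is `CCC1=NCC(C)=C1Br`. Written out with labels, the two changes are `CC[C:7]#[N+:1][CH2-:5].C[C:9]#[C:6]Br>>CC[C:7]1=[N:1][CH2:5][C:6](Br)=[C:9]1C` and `CC[C:7]#[N+:1][CH2-:5].C[C:9]#[C:6]Br>>CC[C:7]1=[N:1][CH2:5][C:9](C)=[C:6]1Br`. Each product is a five-membered ring with one nitrogen atom. In both, C6 and C9 stay joined, by a double bond in the ring where the alkyne had its triple bond, and N1-C7 likewise goes from a triple to a double bond. What tells the two products apart is the neighbour of the bromine-bearing carbon: the ring methylene in one, the ethyl-bearing carbon in the other.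

Three questions stand open. How far have the new bonds come at each transition state, and do the two bonds of a pair advance evenly? How high is each barrier? And what sets the two saddle points apart? By bond order is meant the Wiberg bond order in the IAO basis, by charge the IAO charge, at B3LYP-D3(BJ)/def2-SVP.

Take the pairing of C5 with C6 and of C7 with C9. The optimised structure has lengths of 2.55 Å for C7-C9 and 2.50 Å for C5-C6 at the transition state of the bromo-bearing carbon at unsubstituted carbon path. How do the two bonds of this pair stand in progress? C5-C6 and C7-C9 are about equally far along at the transition state of the bromo-bearing carbon at unsubstituted carbon path.

The crossed pairing comes next, with C5 bound for C9 and C7 bound for C6. Its optimised structure has lengths of 2.41 Å for C7-C6 and 2.73 Å for C5-C9 at the transition state of the bromo-bearing carbon at substituted carbon path. The same question of progress stands for this pair. At the transition state of the bromo-bearing carbon at substituted carbon path, C7-C6 and C5-C9 are about equally far along.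

With both saddle points in view, the heights can be taken up. In what follows, energies are given in electronic energy at ωB97M-V/def2-TZVP//B3LYP-D3(BJ)/def2-SVP in the gas phase, unless something else is named, and a barrier is counted from the separated molecules. The two paths can now be set beside each other: the barrier in electronic energy above the separated molecules at ωB97M-V/def2-TZVP//B3LYP-D3(BJ)/def2-SVP in the gas phase on the bromo-bearing carbon at unsubstituted carbon path, 8.6 kcal/mol, and that on the bromo-bearing carbon at substituted carbon path, 8.9 kcal/mol, are about the same. Stated as a single gap, the barrier in electronic energy above the separated molecules at ωB97M-V/def2-TZVP//B3LYP-D3(BJ)/def2-SVP in the gas phase of the bromo-bearing carbon at substituted carbon path and that of the bromo-bearing carbon at unsubstituted carbon path lie 0.3 kcal/mol apart, which counts as about the same. On the choice between the two, the bromo-bearing carbon at unsubstituted carbon path and the bromo-bearing carbon at substituted carbon path lie too close to name a winner.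

What, then, distinguishes the two transition states? Two atoms of the molecule with the methylene end can be followed across the pair. At the carbon that bears the ethyl group, the charge on C7 at the transition state of the bromo-bearing carbon at substituted carbon path, 0.06 e, is more positive than that at the transition state of the bromo-bearing carbon at unsubstituted carbon path, 0.03 e. At the methylene end, the charge on C5 at the transition state of the bromo-bearing carbon at substituted carbon path, -0.28 e, is more negative than that at the transition state of the bromo-bearing carbon at unsubstituted carbon path, -0.24 e.

Where do the saddle points stand along the reaction? In the calculation, the transition state is early in both paths. The two ring products can be set side by side as well. The reaction energy in electronic energy between the separate, relaxed molecules of the two sides at ωB97M-V/def2-TZVP//B3LYP-D3(BJ)/def2-SVP in the gas phase on the bromo-bearing carbon at unsubstituted carbon path, -102.9 kcal/mol, and that on the bromo-bearing carbon at substituted carbon path, -103.3 kcal/mol, are about the same.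

The method used for the geometries gives its own pair of barriers. The barrier in electronic energy above the separated molecules at B3LYP-D3(BJ)/def2-SVP in the gas phase on the bromo-bearing carbon at unsubstituted carbon path, 6.2 kcal/mol, and that on the bromo-bearing carbon at substituted carbon path, 5.8 kcal/mol, are about the same.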